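`O=C1CC[N+:6](=[CH2:7])[N-:1]1.CO[C:5]#[C:3]C`

One position varies in this series: the group on C5 of the alkyne. Six groups are tried there, namely methoxy, bromo, methylthio, trifluoromethyl, hydroxymethyl and ethyl. What stays the same around that position, and what does the change of group do to the climb?

Start with what all six share. The methoxy member runs `O=C1CC[N+:6](=[CH2:7])[N-:1]1.CO[C:5]#[C:3]C>>CO[C:5]1=[C:3](C)[N:1]2C(=O)CC[N:6]2[CH2:7]1`. Its ring partner, `[CH2:7]=[N+:6]1CCC(=O)[N-:1]1`, is the same in every member and holds one five-membered ring. In that ring N1 and N6 stand side by side, and outside it a methylene carbon, C7, hangs on N6 by a double bond. The alkyne `C[C:3]#[C:5]OC` holds C5 and C3 in its triple bond, and C3 bears a methyl group in all six members. Two bonds form in every member: C7-C5 and N1-C3. As drawn, C7-N6 drops to a single bond and C5-C3 drops to a double bond. The product `COC1=C(C)N2C(=O)CCN2C1` carries two fused five-membered rings.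

What differs, then? The group on C5 stands directly on the carbon that bonds to C7. Drawn side by side, the six fall into two sets. In the methoxy, bromo and methylthio members an atom other than carbon is bonded to C5: oxygen, bromine and sulfur. In the trifluoromethyl, hydroxymethyl and ethyl members a carbon is bonded to C5, and that carbon bears three fluorine atoms, a hydroxy group or a methyl group.

How high is the climb for each group, and does the division into two sets sort it? What follows is electronic energy at ωB97M-V/def2-TZVP on geometries from B3LYP-D3(BJ)/def2-SVP in the gas phase, with each barrier counted from the separated molecules, wherever nothing else is named. The calculation arranges the six additions, in rising order of the barrier in electronic energy above the separated molecules at ωB97M-V/def2-TZVP//B3LYP-D3(BJ)/def2-SVP in the gas phase: the trifluoromethyl member, 4.3 kcal/mol; the methylthio member, 7.4 kcal/mol; the bromo member, 8.6 kcal/mol, and the hydroxymethyl member, 8.6 kcal/mol, and the methoxy member, 9.3 kcal/mol, about the same; the ethyl member, 10.9 kcal/mol. The spread comes to a range of 6.6 kcal/mol between the lowest and the highest value of the barrier in electronic energy above the separated molecules at ωB97M-V/def2-TZVP//B3LYP-D3(BJ)/def2-SVP in the gas phase in the series.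

Which other quantity changes along with the barrier? Now the reaction energies. Across the six members, in rising order of the reaction energy in electronic energy between the separate, relaxed molecules of the two sides at ωB97M-V/def2-TZVP//B3LYP-D3(BJ)/def2-SVP in the gas phase: the bromo member, -64.7 kcal/mol, and the methoxy member, -64.7 kcal/mol, and the trifluoromethyl member, -64.0 kcal/mol, about the same; the hydroxymethyl member, -60.4 kcal/mol, and the methylthio member, -60.4 kcal/mol, about the same; the ethyl member, -58.1 kcal/mol. Does the reaction energy go along with the barrier here? Among the six members, in seven of the nine pairs that differ in both, the lower barrier in electronic energy above the separated molecules at ωB97M-V/def2-TZVP//B3LYP-D3(BJ)/def2-SVP in the gas phase goes with the lower reaction energy between the separate, relaxed molecules of the two sides, in the other two with the higher; in three further pairs the barrier differs though the reaction energy does not.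

Now the distance C7-C5 at the transition state. Across the optimised structures, in rising order of the length of C7-C5 at the transition state: the hydroxymethyl member, 2.11 Å, and the methoxy member, 2.12 Å, and the ethyl member, 2.13 Å, about the same; the trifluoromethyl member, 2.17 Å, and the bromo member, 2.18 Å, and the methylthio member, 2.18 Å, about the same. Does that distance go along with the barrier here? Among the six members, in every pair that differs in both, the lower barrier in electronic energy above the separated molecules at ωB97M-V/def2-TZVP//B3LYP-D3(BJ)/def2-SVP in the gas phase goes with the longer C7-C5 distance at the transition state; in five further pairs the barrier differs though that distance does not.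

Now the distance N1-C3. In the same structures, in rising order of the length of N1-C3 at the transition state: the methylthio member, 2.34 Å, and the trifluoromethyl member, 2.35 Å, about the same; the hydroxymethyl member, 2.39 Å, and the ethyl member, 2.40 Å, about the same; the bromo member, 2.44 Å; the methoxy member, 2.50 Å. And does this distance go along with the barrier? Among the six members, in eight of the ten pairs that differ in both, the lower barrier in electronic energy above the separated molecules at ωB97M-V/def2-TZVP//B3LYP-D3(BJ)/def2-SVP in the gas phase goes with the shorter N1-C3 distance at the transition state, in the other two with the longer; in two further pairs the barrier differs though that distance does not.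

The bond orders are of Wiberg's kind, in the IAO basis and the charges are IAO charges, at B3LYP-D3(BJ)/def2-SVP. How much charge does C5 carry in each alkyne? In rising order of the charge on C5 at the reactant end of the path: the methylthio member, -0.28 e; the bromo member, -0.25 e; the trifluoromethyl member, -0.17 e; the hydroxymethyl member, -0.13 e; the ethyl member, -0.10 e; the methoxy member, 0.07 e. Across the series the barrier in electronic energy above the separated molecules at ωB97M-V/def2-TZVP//B3LYP-D3(BJ)/def2-SVP in the gas phase shows no usable straight-line relation with the charge on C5 at the reactant end of the path.

How far have the two new bonds come at the saddle point? The transition state is early in all six members. C7-C5 has made 36% of its change in bond order at the transition state of the ethyl member, and N1-C3 has made 20% of its change in bond order. C7-C5 has made 33% of its change in bond order at the transition state of the trifluoromethyl member, and N1-C3 has made 21% of its change in bond order.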